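A forecaster given the drawn structures and the bonds that change could reason about the connectivity, and could see none of the computed energies or lengths. The reaction as drawn is `C(Oc1cnn(c([c:6]1[Cl:5])=O)-c1ccccc1)c1nnc(-c2ccccc2)o1.c1c(F)cc[c:3](c1)[O-:4]>>c1ccccc1-n1ncc([c:6](c1=O)[O:4][c:3]1ccc(F)cc1)OCc1oc(nn1)-c1ccccc1.[Cl-:5]`. The substrate is built on a six-membered ring with two adjacent nitrogens and a ring carbonyl, and one of these nitrogens bears a phenyl group. C6 carries Cl5 and stands next to the carbonyl carbon. The ring carbon on the other side of C6 bears an ether oxygen, linked through a methylene group to a five-membered ring with two nitrogens and one oxygen. The 4-fluorophenoxide has its formal negative charge on O4, which is attached to C3. C6-O4 forms, C6-Cl5 breaks, and chloride leaves.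

What happens here is an attack of an anionic nucleophile on an aromatic carbon that bears a halogen.

The forecaster reasoned, mistakenly, that negative charge pushed into the ring could spread onto the carbonyl oxygen and the ring nitrogens; on attack at C6, resonance places it only on that ring's ether-bearing carbon and unsubstituted nitrogen. The forecaster judged the 4-fluorophenoxide to be a delocalised and only moderately strong nucleophile. The forecaster argued that the anion would have to give up favourable contacts and its charge delocalisation to reach C6. The forecaster inferred a value for the barrier from these considerations. The forecaster reasoned that chloride was a good leaving group and that the ring could hold the charge. The forecaster expected a substantially formed C6-O4 at the saddle point. The forecaster pictured C6-Cl5 stretched with chloride starting to leave.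

The neural network potential OrbMol v2 gave both energies and geometries. Counting starts at the complex of the two partners, in gas-phase free energy (298 K, 1 atm, Grimme's treatment of low modes), unless noted.

The computation yields a barrier of 17.2 kcal/mol. The blind forecast of 15.0 kcal/mol for the barrier was 2.2 kcal/mol too low. The step as a whole has a -19.0 kcal/mol reaction energy, between the path's two minima, with the products together as one complex. The barrier rests on one starting conformer.

Next come the bonds. The optimised saddle point has a C6-O4 length of 1.80 Å at the saddle, and the product has a C6-O4 distance of 1.37 Å at the end of the path. The blind guess of 1.85 Å for C6-O4 in the transition state proved 0.05 Å too long. Wiberg bond orders and charges are those of GFN2-xTB. The same structure carries C6-O4 with a bond order of 0.47 at the saddle and C3-O4 with a bond order of 1.19. On the chlorine side stands C6-Cl5 with a bond order of 0.95. The geometries of this bond show a C6-Cl5 distance of 1.72 Å at the reactant end of the path and C6-Cl5 measuring 1.75 Å at the saddle point. The guess of 2.10 Å for C6-Cl5 proved 0.35 Å too long. The potential was fitted to ωB97M-V with def2-TZVPD. A correction fitted to DFT on similar steps lowered the energy of the saddle point by three tenths of a kcal/mol.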